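On seeing the structures, the forecaster thought of a five-membered nitrogen ring closing in a single event with two unequal new bonds. Let us follow that reasoning, and then you can see what the calculation makes of it.

You need the names before anything else: partner A is `[CH2-:7]/[N+:2](C)=[CH:3]\C#N`, which bears N2, C3 and C7, and partner B is `C/[CH:8]=[CH:5]/OC`, which bears C5 and C8. As drawn, C7 is a methylene end with a formal negative charge, N2 bears a methyl group and a formal positive charge, and C3 carries the cyano group. In the other molecule C5 carries the methoxy group and C8 a methyl group. The bonds C3-C8 and C7-C5 form, and the product `CO[C@@H]1CN(C)[C@@H](C#N)[C@H]1C` is a saturated ring with one nitrogen atom in it.

Which of the two new bonds did the forecaster expect to be the shorter at the saddle point? The forecaster reasoned that the methyl group on C8 and the cyano group on C3 sit on the very carbons that must join each other. It reasoned that this contact should therefore stay the more open of the two. The forecaster pictured the link between the bare methylene end and the methoxy-bearing carbon as the tighter one. Both distances were expected to stand beyond the length of a finished bond.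

How high should the climb be? The forecaster argued that the cyano group would stabilise the dipole and that this would slow the addition. It reasoned that two separate neutral molecules would pay for losing their freedom of motion on top of the electronic part of the climb. From those two thoughts the forecaster inferred its value for the barrier.

And the place of the saddle point on the way from reactants to product? The forecaster judged that appreciable bonding should already be present there, so it guessed a central transition state.

Now to the calculated exo saddle point, starting with its geometry. Endo and exo go by the alkene's methyl group here, and not by its ether group. Take the contact between the two substituted carbons: the optimised structure has C3-C8 measuring 2.55 Å at the transition state. On this distance, the forecast of 2.40 Å for C3-C8 came out 0.15 Å too short, which counts as a hit. What about the methylene end? There the same structure shows C7-C5 measuring 2.22 Å. The forecast of 2.18 Å for C7-C5 came out 0.04 Å too short, which counts as a hit. For scale, the finished ring has C3-C8 measuring 1.57 Å at the product end of the path and C7-C5 measuring 1.55 Å.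

Next you will want the height of the climb, and that needs a convention: barriers are counted from the separated molecules; unless something else is named they are given in free energy (harmonic, 1 atm), in the gas phase, at ωB97M-V/def2-TZVP//B3LYP-D3(BJ)/def2-SVP. Under it the calculation finds a 21.3 kcal/mol barrier in free energy (harmonic, 1 atm) above the separated molecules at ωB97M-V/def2-TZVP//B3LYP-D3(BJ)/def2-SVP in the gas phase. As to that height, the blind forecast of 22.0 kcal/mol for the barrier in free energy (harmonic, 1 atm) above the separated molecules at ωB97M-V/def2-TZVP//B3LYP-D3(BJ)/def2-SVP in the gas phase came out 0.7 kcal/mol too high, which counts as a hit. The ring closure as a whole comes with a reaction energy of -43.3 kcal/mol in free energy (harmonic, 1 atm) between the separate, relaxed molecules of the two sides at ωB97M-V/def2-TZVP//B3LYP-D3(BJ)/def2-SVP in the gas phase.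

How far have the bonds come when the system stands at the top? A word on the yardstick is due: the bond orders are of Wiberg's kind, in the IAO basis and the charges are IAO charges, at B3LYP-D3(BJ)/def2-SVP. By that yardstick, C3-C8 has made 25% of its change in bond order at the transition state, and C7-C5 has made 36% of its change in bond order. The bonds already present in the two molecules can be read the same way, with a bond order of 1.51 for C8-C5 and a bond order of 1.31 for C7-N2. Averaged over the new bonds, the two forming bonds have made 31% of their change in bond order on average. That brings you to the question of where the saddle point lies: the blind forecast that the transition state would be central does not hold: the saddle point is early.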